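Bonds to make and break in `C/[N:7]=[CH:5]/[C:6](CC#N)=[CH:4]\[O:9][SiH:2](C)C>>C[N:7](/[CH:5]=[C:6](/CC#N)[CH:4]=[O:9])[SiH:2](C)C`: N7-Si2 forms, O9-Si2 breaks. As drawn, from left to right, this step is a 1,5-shift of a silyl group from oxygen to nitrogen. The reactant is an open chain with the backbone N7, C5, C6, C4, O9, and it has double bonds at N7-C5 and C6-C4 as drawn. N7 carries a methyl group. C5 and C4 each bear one hydrogen. C6 is the branch point and carries a cyanomethyl group, a methylene joined to the cyano group. O9 bears the silicon, and Si2 carries one hydrogen and two methyl groups. Along the backbone, N7-C5 drops to a single bond, C6-C4 drops to a single bond, C5-C6 rises to a double bond and C4-O9 rises to a double bond. New in the product: N7 bears Si2 beside its methyl group and is bonded to C5 by a single bond, while C4 and O9 make up a formyl group on C6. Barriers from the reactant at its lowest located minimum, in electronic energy, in the gas phase, on geometries optimised at B3LYP-D3(BJ)/def2-SVP. This step's barrier is 11.1 kcal/mol at M06-2X/def2-TZVP and 9.6 kcal/mol at ωB97M-V/def2-TZVP: it moves by -1.5 kcal/mol. Eight of ten of the 64 steps of its class computed alike show a move between -1.8 kcal/mol and -0.7 kcal/mol, with a median of -1.2 kcal/mol: this step lies inside that span. What to allow for on a next step of this class computed alike: 0.6 kcal/mol around the barrier at M06-2X/def2-TZVP with the class's median added, as in eight of ten or more of these steps. If nothing is added, this step's barrier at M06-2X/def2-TZVP is 1.5 kcal/mol off the one at ωB97M-V/def2-TZVP; the class's median added gives a sum of 9.9 kcal/mol, 0.3 kcal/mol away: within the allowance. The 64 steps counted include this step.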